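`C1COC([C:9](C2OCCO2)=[CH:7][CH2:4][N:5]=[N+:2]=[N-:6])O1>>C1COC([C:9](C2OCCO2)([N:6]=[N+:2]=[N-:5])[CH:7]=[CH2:4])O1`

`C1CC1[C:9](C1CC1)=[CH:7][CH2:4][N:5]=[N+:2]=[N-:6]>>C1CC1[C:9](C1CC1)([N:6]=[N+:2]=[N-:5])[CH:7]=[CH2:4]`

One class holds both reactions shown: taken from left to right as drawn, either one is a [3,3]-sigmatropic shift of an allylic azide (Winstein rearrangement).

One group is changed between the two structures: the 1,3-dioxolan-2-yl member carries two 1,3-dioxolan-2-yl groups on C9, five-membered rings each with two oxygen atoms, and the cyclopropyl member carries two cyclopropyl groups there, three-membered carbon rings. On the left-hand side of both reactions, C9 is double-bonded to C7, C7 is joined to the methylene carbon C4, and C4 bears the azide chain through N5, which continues through N2 to the terminal N6. On the right-hand side, the azide chain stands on C9 through N6, with N5 as its terminal atom, and C7 and C4 make up a vinyl group on C9. The right-hand side has the bond N6-C9, which is absent on the left-hand side, and the bond N5-C4 is gone. C4-C7 rises to a double bond and C7-C9 drops to a single bond. The changed group sits on C9 on each side, an atom whose bonds change: on the left-hand side C9 is the alkene carbon two bonds from C4 and three from N5, and on the right-hand side C9 is the saturated carbon holding N6, C7 and both groups.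

The level B3LYP-D3(BJ)/def2-SVP and electronic energy are common to the four reaction energies; the four numbers rest on the structures optimised in the gas phase; right-hand side less left-hand side, taken between the reactant and the product, each at its lowest located minimum: that is either member's reaction energy; which member has the lower, that is the more negative, reaction energy is said only for differences above 1.0 kcal/mol.

In the gas phase, -1.1 kcal/mol is computed as the reaction energy of the 1,3-dioxolan-2-yl member, 1.8 kcal/mol as that of the cyclopropyl member, so that the 1,3-dioxolan-2-yl member lies 2.9 kcal/mol lower.

In a conductor-like polarizable continuum model of toluene the 1,3-dioxolan-2-yl member shows a reaction energy of -1.2 kcal/mol, the cyclopropyl member one of 2.2 kcal/mol; the difference comes to 3.4 kcal/mol, and the lower value belongs to the 1,3-dioxolan-2-yl member.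

The cyclopropyl member's reaction energy less the 1,3-dioxolan-2-yl member's equals the energy of an exchange on paper, in which the cyclopropyl member's reaction runs forwards and the 1,3-dioxolan-2-yl member's backwards.

From the gas phase to the conductor-like model of toluene, -0.1 kcal/mol is the shift of the 1,3-dioxolan-2-yl member's reaction energy and +0.4 kcal/mol that of the cyclopropyl member's; the difference was +2.9 kcal/mol and becomes +3.4 kcal/mol: a change of 0.5 kcal/mol.

For 71 pairs from 50 reactions of the class, the median sizes are 0.4 kcal/mol for the shift of a reaction energy and 0.4 kcal/mol for the change of a difference; in eight pairs out of ten the change stays at 0.8 kcal/mol or less; for the 51 pairs that can be ranked in the gas phase, the ranking in the conductor-like model of toluene is the same in 49, reversed in none and too close to call in 2; that count includes this pair.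

If a further pair from the class is to be judged, take the difference as it stands in the gas phase and use that value in the conductor-like model of toluene: eight pairs out of ten stay within 0.8 kcal/mol; the lower member stays the lower in 49 of 51 pairs that can be ranked; in this class one reaction energy alone shifts no more than a difference changes: 0.4 kcal/mol against 0.4 kcal/mol in the median; what is measured is the change of medium, not the error of the continuum model.

In this pair the difference changes by 0.5 kcal/mol, within the rule's 0.8 kcal/mol; the ranking is the same both times: the 1,3-dioxolan-2-yl member lies lower in the gas phase and in the conductor-like model of toluene.

How often such an estimate holds was counted on some computed cases of the class; for further cases it may hold less often.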